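In `CC(N[CH:3](C)C)[C:9](O)=[O:8]>>CC1N[C:3](C)(C)[C:9]1(O)[OH:8]`, the reacting atoms sit in a carboxylic acid group and in an isopropyl group, with a secondary amine nitrogen and a methyl-bearing carbon between them. The class of this step gathers steps that start from one molecule, drawn from two public data sets and recomputed at one level, in each of which, as here, a carbon-carbon bond forms, a hydrogen-oxygen bond forms, a carbon-hydrogen bond breaks and a carbon-oxygen double bond becomes a single bond. The sorting looks at the changing bonds and at which of them share an atom, at nothing beyond in the molecule; the members hold up to 10 non-hydrogen atoms.

What is the starting molecule? It is an open chain. The carbon next to the acid group bears a methyl group, one hydrogen and the nitrogen, and the nitrogen carries the isopropyl group.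

Where are the reacting atoms? C3 is the isopropyl carbon that holds the nitrogen, two methyl groups and H3. C9 is the acid carbon, with its hydroxyl group and the double-bonded O8. C3 and C9 are linked through the nitrogen and the methyl-bearing carbon, so a bond between them closes a ring.

Which bonds change? C3-H3 breaks and O8-H3 forms. C3-C9 forms, and C9-O8 drops to a single bond. At the saddle point, C3, H3, O8 and C9 form a ring of four atoms.

What is new in the product? It has a four-membered ring of C3, C9, the nitrogen and the methyl-bearing carbon. C3 now bears C9 in place of H3. C9 now bears two hydroxyl groups, one of them the new O8-H3.

In this class one molecule passes through the saddle point; level, geometries and harmonic frequencies: B3LYP-D3(BJ)/def2-SVP; an ideal gas, 298.15 K, 1 atm; barriers count from the minimum at the reactant end of the path. The Gibbs free energy of activation is the electronic barrier plus the changes in zero-point energy and thermal enthalpy, plus the entropy term, which is minus the temperature times the change in entropy. In electronic energy the barrier is 87.7 kcal/mol, in free energy 83.8 kcal/mol: this step's correction comes to -3.9 kcal/mol. Over 96 counted steps of the class: a median correction of -2.3 kcal/mol, -3.3 kcal/mol to -1.1 kcal/mol for four in five; this step's correction lies under that range. With 2.3 kcal/mol taken off, the electronic barrier met the barrier in free energy within 1.2 kcal/mol in at least four of five counted steps; the same serves for a further step of the class. Tried on this step: 87.7 kcal/mol with 2.3 kcal/mol taken off comes to 85.4 kcal/mol; the calculation gives 83.8 kcal/mol: 1.6 kcal/mol off, outside the margin.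

How often such an estimate holds was counted on some computed cases of the class; for further cases it may hold less often.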